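Only the drawn structures were open to the forecaster, together with the bonds that change. Every number of the calculation stayed hidden. The reaction as drawn is `C/[CH:1]=[C:4](C)\[CH:3]=[CH:6]/N>>C[CH:1]1[CH:6](N)[CH:3]=[C:4]1C`. C1 and C4 each carry a methyl group, and C6 carries the amino group. The chain closes between C1 and C6: C6-C1 forms and a ring of four carbons appears. C4-C1 drops to a single bond, C4-C3 rises to a double bond and C3-C6 drops to a single bond.

What could be inferred from that alone? The forecaster reasoned that a delocalized planar diene would give way to a four-membered ring, and that the closure would be uphill. It expected the amino group on C6 to bring the barrier below that of the unsubstituted diene. It expected the two methyl groups to take back part of that gain. From these effects the forecaster judged the height of the barrier. The forecaster reasoned that an uphill step should reach its transition state late, with the ring nearly formed. It also expected the forming bond to be fairly short at that point.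

Each of these claims needs a number. Is there one barrier to ask about, or several? The path runs in one stage, and its saddle point has a single imaginary frequency of 578i cm-1. A height needs a reference point before it can be read. Barriers are counted from the minimum at the reactant end of the path; unless something else is named they are given in electronic energy, in the gas phase, at ωB97M-V/def2-TZVP//B3LYP-D3(BJ)/def2-SVP. First the cost of the whole closure: the calculation arrives at a reaction energy in electronic energy between the minima at the two ends of the path at ωB97M-V/def2-TZVP//B3LYP-D3(BJ)/def2-SVP in the gas phase that comes to 10.4 kcal/mol. And the climb to the saddle point? Next comes a barrier of 58.2 kcal/mol in electronic energy above the minimum at the reactant end of the path at ωB97M-V/def2-TZVP//B3LYP-D3(BJ)/def2-SVP in the gas phase. The blind forecast of 36.0 kcal/mol for the barrier in electronic energy above the minimum at the reactant end of the path at ωB97M-V/def2-TZVP//B3LYP-D3(BJ)/def2-SVP in the gas phase was 22.2 kcal/mol too low.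

How long is the forming bond at the top of that climb? The optimised structure has a C6-C1 distance of 2.29 Å at the transition state. The forecast of 2.10 Å for C6-C1 was 0.19 Å too short. The finished ring bond comes to a C6-C1 distance of 1.59 Å at the product end of the path.

A distance is one measure, and the look of the saddle point calls for a second. Bond orders are Wiberg bond orders in the IAO basis and charges are IAO charges, at B3LYP-D3(BJ)/def2-SVP. Do the closing atoms change in charge? The calculation has -0.17 e on C1 at the reactant end of the path and -0.19 e on C1 at the transition state. For the other terminus it has -0.02 e on C6 at the reactant end of the path and 0.02 e on C6 at the transition state. What, then, of the bonds themselves? The new bond stands at a bond order of 0.47 for C6-C1, and C6-C1 stands at 48% of its change in bond order. The remaining bonds that change carry a bond order of 1.31 for C4-C1, a bond order of 1.56 for C4-C3 and a bond order of 1.26 for C3-C6. As to where the saddle point stands along the path, the blind forecast that the transition state would be late does not hold: the transition state is central.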